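The alkyne `CC(C)(c1ccco1)[C:6]#[CH:7]` has C6 bonded to a carbon that bears two methyl groups and a furan ring, and its other alkyne carbon, C7, is terminal and carries one hydrogen. The sulfenic acid `C[S:5][OH:4]` has S5 bonded to a methyl group and to O4, and O4 bears H4. The product drawn is `CC(C)(c1ccco1)/[CH:6]=[CH:7]/[S@@:5](C)=[O:4]`. The step drawn here, read from left to right, is a syn addition of a sulfenic acid to an alkyne over five centres, giving the vinyl sulfoxide. On the product side, C7-S5 is a new bond and C6-H4 is a new bond, while O4-H4 is gone: H4 passes from O4 to C6. C6-C7, a triple bond in the alkyne, is drawn as a double bond in the product. C6 carries the former H4 and the carbon with the two methyl groups and the furan ring, and C7 carries S5 and its own hydrogen. Across C6-C7, the drawing places S5 trans to the carbon with the methyl groups. The sulfur-oxygen bond, single in the acid, is drawn double in the product. S5, with three bonded neighbours, is a stereocentre, and one configuration is drawn. One set of geometries, optimised at B3LYP-D3(BJ)/def2-SVP, serves both levels; each reaction energy is taken between the separate, relaxed molecules of the two sides; electronic energies in the gas phase are used throughout. From B3LYP-D3(BJ)/def2-SVP to ωB97M-V/def2-TZVP this step's reaction energy goes from -26.9 kcal/mol to -32.2 kcal/mol: the reaction energy shifts by -5.3 kcal/mol. Within the class, over 289 counted steps, shifts run from -5.1 kcal/mol to -2.8 kcal/mol in eight cases of ten, with a median of -4.4 kcal/mol; this step is among those counted and lies under that span. With a further step of this class in hand, the class's rule gives its reaction energy at ωB97M-V/def2-TZVP as the one at B3LYP-D3(BJ)/def2-SVP less 4.4 kcal/mol; the margin is 1.6 kcal/mol, as far as that span reaches from the median; that margin is on the change of level alone. For this step the rule yields -26.9 kcal/mol less 4.4 kcal/mol, that is -31.3 kcal/mol, where ωB97M-V/def2-TZVP gives -32.2 kcal/mol; 0.9 kcal/mol apart, inside the margin; since the margin is the span's longer side, a step beyond the end nearer the median can still lie inside it.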